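Student: Which bonds have to be made and broken to get from the left side to the right side of `COC(OC)[C@:8]1(C(F)(F)F)[CH2:4][C:1](=O)[O:5]1>>COC(OC)[C:8](C(F)(F)F)=[O:5].O=[C:1]=[CH2:4]`?

Tutor: Two bonds have to break, C4-C8 and O5-C1, and two bonds that stay, C4-C1 and C8-O5, have to gain double-bond character. As drawn, from left to right, this step is a [2+2] cycloreversion of a beta-lactone to a ketene and a carbonyl compound.

Let us take the reactant on the left atom by atom, `COC(OC)[C@:8]1(C(F)(F)F)[CH2:4][C:1](=O)[O:5]1`. Its ring has four atoms, and you can walk round it as C1, C4, C8, O5 and back to C1. C1 is the carbonyl carbon of the lactone: it is bonded to C4 and to the ring oxygen O5, and it carries a carbonyl oxygen of its own, which bears no label and stays on C1 throughout. C4 is a methylene group, with two hydrogens and its two ring bonds. O5 links C1 to C8. C8 is the stereocentre of the drawn reactant: beyond its ring bonds to C4 and O5 it bears a trifluoromethyl group and a dimethoxymethyl group.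

Breaking C4-C8 and O5-C1 opens the ring on two opposite sides and leaves two molecules, each holding two of the four ring atoms. On the right stand the ketene `[CH2:4]=[C:1]=O` and the carbonyl compound `COC(OC)[C:8](=[O:5])C(F)(F)F`. In the ketene, C1 now bears two double bonds, one to C4 and one to its oxygen, and C4 keeps its two hydrogens. In the carbonyl compound, C8 bears a double bond to O5 beside its trifluoromethyl and dimethoxymethyl groups, and it is a stereocentre no longer.

Both barriers count from the reactant at its lowest located minimum, at B3LYP-D3(BJ)/def2-SVP in the gas phase, with geometries and harmonic frequencies of that level; in this class one molecule passes through the saddle point. Added here is the change in zero-point energy, the energy that a molecule's vibrations keep even at absolute zero. In electronic energy 53.3 kcal/mol, with zero-point energy 50.0 kcal/mol: this reaction's correction comes to -3.3 kcal/mol. 166 reactions counted for the class: a median correction of -3.0 kcal/mol, four in five between -3.5 kcal/mol and -2.6 kcal/mol. For a further reaction of the class: its electronic barrier less 3.0 kcal/mol, margin 0.5 kcal/mol: enough in at least four of five counted reactions. Here: 53.3 kcal/mol less 3.0 kcal/mol leaves 50.3 kcal/mol, against 50.0 kcal/mol computed: 0.3 kcal/mol apart, inside the margin.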